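On the board we have the reactant side: a chain with an imine bearing a methyl group at one end, a methylene in the middle, and a carbon that holds a primary amine and an ethynyl group at the other.
`[H]/[N:1]=[C:2](\C)C[CH:7]([C:4]#C)[NH2:5]>>[H]/[N:5]=[CH:7]/C[C:2](C)([C:4]#C)[NH2:1]`
The ethynyl group and one amine hydrogen cross the chain: C2-C4 forms, N1-H5 forms, C7-C4 breaks, N5-H5 breaks.

In e, and in the order reactant end of the path, transition state, product end, the named atoms bear these IAO charges, at B3LYP-D3(BJ)/def2-SVP: C4 -0.05, -0.35, -0.05; C7 0.01, 0.09, 0.07; N5 -0.55, -0.52, -0.42; H5 0.25, 0.27, 0.25; N1 -0.44, -0.37, -0.56; C2 0.20, 0.29, 0.15.
C4 is the inner carbon of the ethynyl group, the one tied to the chain, with the terminal alkyne carbon as its other neighbour, and C4 is more negative at the transition state than at either end of the path: by 0.30 e than at the reactant end, by 0.30 e than at the product end.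
Summed without regard to sign, the charge on the named atoms is larger at the transition state than at either end of the path.

Again reactant end, transition state, product end of the path: the Wiberg orders (IAO basis, at B3LYP-D3(BJ)/def2-SVP) of the bonds that change: C2-C4 0.00, 0.16, 1.00; N1-H5 0.04, 0.62, 0.88; C7-C4 1.02, 0.39, 0.00; N5-H5 0.88, 0.28, 0.04; C7-N5 1.02, 1.59, 1.98; C2-N1 1.92, 1.61, 1.00.
H5 is the amine hydrogen that travels from nitrogen to nitrogen, and C2 is the imine carbon that receives the ethynyl group; among the bonds that form or break the one furthest along at the transition state is N5-H5, which breaks, at 71% of its change in bond order; the one least far along is C2-C4, which forms, at 16%.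
Over the bonds that form or break (C2-C4, N1-H5, C7-C4 and N5-H5), and not over those that only change their order, the synchronicity at the transition state comes to 0.76; at 1 all of them would have gone through the same share of their change in bond order.
Reactant end of the path, transition state, product end: in that order, the sum of the Wiberg orders of the changing bonds that end at one atom: C4 (C2-C4 and C7-C4): 1.02, 0.55, 1.00, the transition state's the lowest of the three.
Where a labelled atom with two or more changing bonds is more negative at the transition state than at either end of the path, the sum of these bonds' orders is lowest at the transition state, by 0.10 or more against both ends, in 95 of every 100 such atoms in the steps computed for this set as this one was, neither lowest nor highest by that much in 5, and highest in 0; C4 belongs to the 95 with the lowest sum at the transition state.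
With the six reacting atoms of the chain closed into their ring at the transition state, we read for the migration of the ethynyl group and H5 a barrier in electronic energy above the minimum at the reactant end of the path at ωB97M-V/def2-TZVP//B3LYP-D3(BJ)/def2-SVP in the gas phase that comes to 61.3 kcal/mol.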